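Start with what is drawn, and with nothing else: `CO[Si:8]C.C1CC1[SiH3:4]>>CO[Si@H:8](C)[SiH2:4]C1CC1`. On the left, Si8 carries a methoxy group and a methyl group, and those two substituents are all it has. Si4 carries a cyclopropyl group, two hydrogens and H4. On the right, Si8 holds the methoxy group, the methyl group, Si4 and the former H4. Si8-Si4 forms, Si8-H4 forms, and Si4-H4 breaks. As drawn, from left to right, this step is an insertion of a silylene into the Si-H bond of a hydrosilane. The silylene in this step bears a group bonded through oxygen on its silicon.

A sceptic wants three things settled before trusting any talk of the barrier. How high does the saddle point stand? In which kind of energy is that height meant? And from which starting point is it counted, given that two molecules come in and one goes out?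

The convention comes before any figure: unless something else is named, an energy here is an electronic energy at ωB97M-V/def2-TZVP on geometries from B3LYP-D3(BJ)/def2-SVP in the gas phase and a barrier is counted from the separated molecules. On that convention the calculation gives a barrier of 9.9 kcal/mol above the separated molecules, in electronic energy at ωB97M-V/def2-TZVP//B3LYP-D3(BJ)/def2-SVP in the gas phase. That figure leaves the vibrations out entirely, and the obvious question is what happens once they enter. The zero-point correction is the next thing to check, and with it comes a barrier of 10.5 kcal/mol above the separated molecules, in electronic energy with zero-point energy at ωB97M-V/def2-TZVP//B3LYP-D3(BJ)/def2-SVP in the gas phase. Thermal corrections then yield a barrier of 10.1 kcal/mol above the separated molecules, in enthalpy at ωB97M-V/def2-TZVP//B3LYP-D3(BJ)/def2-SVP in the gas phase.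

What of free energy, the quantity a sceptic asks for next? The harmonic treatment arrives at a barrier of 22.2 kcal/mol above the separated molecules, in free energy (harmonic, 1 atm) at ωB97M-V/def2-TZVP//B3LYP-D3(BJ)/def2-SVP in the gas phase. The treatment of low modes after Grimme gives each vibration an entropy between that of a harmonic oscillator and that of a free rotor, closer to the rotor the softer the vibration, while zero-point energy and enthalpy stay harmonic. Applied to this saddle point, that treatment leads to a barrier of 23.1 kcal/mol above the separated molecules, in free energy (low modes after Grimme, 1 atm) at ωB97M-V/def2-TZVP//B3LYP-D3(BJ)/def2-SVP in the gas phase. The standard state is still open. A change of standard state puts the harmonic treatment at a barrier of 20.3 kcal/mol above the separated molecules, in free energy (harmonic, 1 M) at ωB97M-V/def2-TZVP//B3LYP-D3(BJ)/def2-SVP in the gas phase. The same change puts the low-mode treatment at a barrier of 21.3 kcal/mol above the separated molecules, in free energy (low modes after Grimme, 1 M) at ωB97M-V/def2-TZVP//B3LYP-D3(BJ)/def2-SVP in the gas phase.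

All of these count from the separated molecules. Does the count have to begin there? The two partners also form a complex, and that complex is a starting point of its own. Counted from it, the calculation arrives at a barrier of 13.4 kcal/mol above the complex of the two partners, in electronic energy at ωB97M-V/def2-TZVP//B3LYP-D3(BJ)/def2-SVP in the gas phase. The free-energy counterpart from the same complex is a barrier of 15.8 kcal/mol above the complex of the two partners, in free energy (harmonic, 1 M) at ωB97M-V/def2-TZVP//B3LYP-D3(BJ)/def2-SVP in the gas phase.

How far apart do the two zeros lie? Counted from the complex of the two partners the barrier in electronic energy at B3LYP-D3(BJ)/def2-SVP in the gas phase is 4.9 kcal/mol higher than counted from the separated molecules. One caution: in a basis of this size each partner borrows the other's basis functions once the two are close, which lowers the complex and the transition state by a few kcal/mol against the separated molecules (basis-set superposition).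

What remains is where the step leads. The step shows a -34.8 kcal/mol reaction energy between the minima at the two ends of the path, in electronic energy at ωB97M-V/def2-TZVP//B3LYP-D3(BJ)/def2-SVP in the gas phase. The calculation also finds a -35.0 kcal/mol reaction energy between the minima at the two ends of the path, in electronic energy at B3LYP-D3(BJ)/def2-SVP in the gas phase.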